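Let us start from the bonds that change, read off the drawing: `C=[CH:6][CH2:5][NH:3]/[C:1](N)=[CH:7]/N>>C=[CH:6][C@@H:7](N)/[C:1](N)=[NH+:3]\[CH2-:5]`. On the left we have an allyl group on the nitrogen of a diamino-substituted alkene; on the right the vinyl group sits on the former alkene carbon, and a methylene carbon with a formal negative charge remains on a positively charged nitrogen. C7-C6 forms and C5-C6 breaks.

Reactant end of the path, transition state, product end: in that order, the labelled atoms' IAO charges, at B3LYP-D3(BJ)/def2-SVP, in e: C5 -0.13, -0.30, -0.39; C6 -0.11, -0.09, -0.12; C7 -0.18, -0.01, -0.01; C1 0.16, 0.18, 0.02; N3 -0.36, -0.22, -0.09.

C5 is the methylene carbon of the allyl group, bonded on the left to the nitrogen N3 and to the vinyl carbon, and for it the calculation finds that the largest shift toward negative charge among the labelled atoms on the way to the transition state is C5's: 0.17 e. C7 is the alkene carbon that carries the amino group and one hydrogen, next to C1, and here the largest shift toward positive charge among the labelled atoms on the way to the transition state is C7's: 0.17 e.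

Once more in the order reactant end of the path, transition state, product end, the bonds that change have these Wiberg orders (IAO basis, at B3LYP-D3(BJ)/def2-SVP): C7-C6 0.01, 0.91, 0.99; C5-C6 1.02, 0.51, 0.02; C5-N3 1.01, 1.08, 1.38; C1-C7 1.68, 1.02, 0.97; besides these, C1-N3 goes from a single to a double bond in the drawing.

We look at the vinyl carbon C6, which is bonded to the methylene carbon on the left and to the amino-bearing carbon on the right. In the computed bond orders, among the bonds that form or break the one furthest along at the transition state is C7-C6, which forms, at 92% of its change in bond order; the one least far along is C5-C6, which breaks, at 51%.

In the mode that belongs to the single imaginary frequency of 392i cm-1 at the transition state, C5-C6 has the largest share of the stretching of the two forming and breaking bonds: 99%.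

Reactant end of the path, transition state, product end: in that order, the sum of the Wiberg orders of the changing bonds that end at one atom: C5 (C5-C6 and C5-N3): 2.03, 1.59, 1.40, the transition state's neither the lowest nor the highest of the three by as much as 0.10; C7 (C7-C6 and C1-C7): 1.69, 1.93, 1.96, the transition state's neither the lowest nor the highest of the three by as much as 0.10.

For this transfer of the vinyl group from the methylene carbon to the alkene carbon, we write on the board a 57.4 kcal/mol barrier in electronic energy above the minimum at the reactant end of the path at ωB97M-V/def2-TZVP//B3LYP-D3(BJ)/def2-SVP in the gas phase.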